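Which bonds change in `C[C@:5]1(c2cccnc2)[CH:3]=[CH:7][C:6]1=O>>C/[C:5](c1cccnc1)=[CH:3]/[CH:7]=[C:6]=O`, and how high is the barrier of this step?

C6-C5 has to break, C3-C5 rises to a double bond, C6-C7 rises to a double bond, and C7-C3 drops to a single bond. The step drawn here, read from left to right, is an electrocyclic ring opening of a cyclobutenone to a vinylketene.

Take the reactant, `C[C@:5]1(c2cccnc2)[CH:3]=[CH:7][C:6]1=O`. Its four-membered ring runs through C5, C3, C7 and C6, and C6-C5 is the ring bond that breaks. C6 is the carbonyl carbon, with a double bond to oxygen. C3 and C7 each carry one hydrogen. C5 is the stereocentre of the drawing and bears no hydrogen: beyond its two ring neighbours it carries a methyl group and a pyridine ring, joined through the carbon beta to the ring nitrogen.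

The product, `C/[C:5](=[CH:3]/[CH:7]=[C:6]=O)c1cccnc1`, is an open chain. C6 now ends that chain as the ketene carbon, bonded to C7 and to oxygen alone, and C5 has lost its stereocentre, with the methyl group, the pyridine ring and C3 as its three neighbours.

Counted from the minimum at the reactant end of the path: electronic energies, gas phase, geometries from B3LYP-D3(BJ)/def2-SVP throughout. From B3LYP-D3(BJ)/def2-SVP to ωB97M-V/def2-TZVP this step's barrier goes from 24.2 kcal/mol to 28.5 kcal/mol: by +4.3 kcal/mol. That move has a median of +4.1 kcal/mol in its class (127 steps computed alike) and runs from +2.9 kcal/mol to +5.2 kcal/mol in eight of ten: this step lies inside that span. The ωB97M-V/def2-TZVP barrier of a next step computed alike is estimated from its B3LYP-D3(BJ)/def2-SVP barrier by adding the class's median, and 1.2 kcal/mol is the allowance: among the steps counted the allowance covered eight of ten or more. This step's own barriers, 24.2 kcal/mol at B3LYP-D3(BJ)/def2-SVP and 28.5 kcal/mol at ωB97M-V/def2-TZVP, differ by 4.3 kcal/mol; the class's median added gives a sum of 28.3 kcal/mol, 0.2 kcal/mol away: within the allowance. This step is one of the 127 steps counted.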